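What exactly changes between the two sides of `F[CH2:9][C:3][Cl:7]>>F/[CH:9]=[CH:3]/[Cl:7]`?

Let us take it from the drawing, one side at a time. A chlorine atom, Cl7, sits on C3, and a fluorine atom sits on the neighbouring carbon, C9. On the left stands `F[CH2:9][C:3][Cl:7]`, a carbene: C3 is the carbene carbon, drawn with two bonds and no hydrogen, while C9 is a saturated carbon carrying H9 and a second hydrogen. On the right stands `F/C=C/Cl`, an alkene with fluorine on one carbon of the double bond and chlorine on the other, the two halogens drawn trans.

As drawn, from left to right, this step is a 1,2-shift of hydrogen in a singlet carbene.

The atom to watch is H9. The H9-C9 bond breaks, and H9-C3 is the new bond on the product side. C3 starts with no hydrogen and ends with one, and C9 starts with two hydrogens and ends with one. C9-C3 rises to a double bond.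

Everything here is at B3LYP-D3(BJ)/def2-SVP in the gas phase, the geometries and harmonic frequencies too; in this class one molecule becomes another; a reaction energy here is the product side's energy less the reactant side's, taken between the reactant and the product, each at its lowest located minimum. This step's reaction energy: -58.6 kcal/mol in electronic energy, -57.4 kcal/mol with zero-point energy; the correction is +1.2 kcal/mol. Zero-point energy is what vibrations hold even at absolute zero; no molecule is gained or lost here, so the correction reflects stiffer or softer vibrations, not more or fewer of them. Class aside, over 14,077 computed steps in which one molecule becomes another, none larger than 26 non-hydrogen atoms, 0.0 kcal/mol is the median correction, and from -0.9 kcal/mol to +1.8 kcal/mol lie four in five; a step of an unknown class can go by its electronic reaction energy alone, give or take 1.8 kcal/mol. Set apart as this class, 117 counted steps show a median correction of +1.6 kcal/mol, with +0.8 kcal/mol to +2.0 kcal/mol for four in five; this step's own correction lies inside that range. For a further step of the class: add 1.6 kcal/mol to its electronic reaction energy to obtain the one with zero-point energy; margin 0.8 kcal/mol, as far as that range reaches from the median; the two margins come from how far the corrections scatter; the error of the level itself is in neither. Worked on this step, the rule by the count of molecules keeps -58.6 kcal/mol; computed: -57.4 kcal/mol; 1.2 kcal/mol apart, inside the count's margin of 1.8 kcal/mol. The class's rule yields -58.6 kcal/mol plus 1.6 kcal/mol, that is -57.0 kcal/mol, and leaves 0.4 kcal/mol to the computed -57.4 kcal/mol: inside the class's margin of 0.8 kcal/mol; on this step the class's rule is the closer of the two.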